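Student: In `N[O:9][C:3](N)=O.C[CH:7]=[CH2:8]>>C[CH:7]([C:3](N)=O)[CH2:8][O:9]N`, which bonds have to be made and broken, and what barrier comes with them?

Tutor: Sorted by what happens to the bonds, this step stands with steps that start from two molecules, from a public data set, recomputed alike, in which likewise a carbon-carbon bond forms, a carbon-oxygen bond forms, a carbon-oxygen bond breaks and a carbon-carbon double bond becomes a single bond. The sorting looks at the changing bonds and at which of them share an atom, at nothing beyond in the molecules; the members hold up to 10 non-hydrogen atoms. The bonds to make are C7-C3 and C8-O9, the bond to break is C3-O9, and C7-C8 drops to a single bond. Look at the carbonyl partner: C3 carries a doubly bonded oxygen, an amino group and O9, and O9 in turn carries a second amino group on its other side. The alkene partner is propene: C7 is the inner alkene carbon, with a methyl group and one hydrogen, and C8 is the methylene end, with two hydrogens. At the saddle point C3, O9, C8 and C7 form a ring of four atoms. In the product C7 holds the methyl group, one hydrogen, C8 and a carboxamide group built from C3, its oxygen and its amino group, while C8 holds two hydrogens and O9, which links it to its amino group.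

On geometries from B3LYP-D3(BJ)/def2-SVP throughout: electronic energies in the gas phase, with barriers from the separated molecules. This step's barrier reads 53.8 kcal/mol at B3LYP-D3(BJ)/def2-SVP and 60.6 kcal/mol at ωB97M-V/def2-TZVP, a move by +6.8 kcal/mol. The class's own record, 179 steps computed alike: a median move of +5.3 kcal/mol, eight of ten from +2.7 kcal/mol to +9.2 kcal/mol: this step lies inside that span. What carries over to a next step computed alike is the barrier at B3LYP-D3(BJ)/def2-SVP plus the class's median, with an allowance of 3.9 kcal/mol, as an estimate of the barrier at ωB97M-V/def2-TZVP: of the steps counted, eight of ten or more bear that out. This step's own barriers, 53.8 kcal/mol at B3LYP-D3(BJ)/def2-SVP and 60.6 kcal/mol at ωB97M-V/def2-TZVP, differ by 6.8 kcal/mol; once the median is added the distance is 1.5 kcal/mol (the sum: 59.1 kcal/mol): within the allowance. This step is itself among the 179 steps counted.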